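`C[C:1]1=[CH:2][C@@H:11]2[N:4]=[N:9][C@@:10]1(CO)[N:3]=[N:7]2`

The bicycle has two bridgehead carbons, C10 and C11, and they differ in what they carry. C10 bears a hydroxymethyl group and is bonded to C1, which bears a methyl group. C11 bears a hydrogen and is bonded to C2, which also bears a hydrogen. Three two-atom bridges join C10 and C11: the carbon-carbon double bond C1-C2, the azo unit N4-N9 and the azo unit N3-N7. The reaction as drawn is `C[C:1]1=[CH:2][C@@H:11]2[N:4]=[N:9][C@@:10]1(CO)[N:3]=[N:7]2>>C[c:1]1[c:10](CO)[n:9][n:4][cH:11][cH:2]1.[N:7]#[N:3]`. C10-N3 and N7-C11 break. The N3-N7 pair leaves as dinitrogen. C1, C2, C11, N4, N9 and C10 make up the six-membered ring of the other product.

The step drawn here, read from left to right, is a retro-Diels-Alder loss of dinitrogen from the bicyclic adduct of an azine and an alkyne.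

The forecaster reasoned that a bicycle with two azo units would gain an enormous driving force on giving this ring and dinitrogen. It concluded that the transition state would resemble the reactant and lie early. The forecaster argued that C10 would stabilize developing radical or partial positive character better than C11. The forecaster expected C10-N3 to lengthen ahead of N7-C11. Both bonds should still be partly broken at a single saddle point, and no intermediate or second stage should appear. The forecaster judged that the same gains would keep the activation very small.

For the calculation, the level is B3LYP-D3(BJ)/def2-SVP in the gas phase, the energies are given in electronic energy and a barrier is counted from the minimum at the reactant end of the path, unless something else is named. Bond orders are Wiberg bond orders in the IAO basis and charges are IAO charges.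

Where does the transition state lie? The transition state is reached at 15% of the stretch of the path in which the bonds change. The blind forecast that the transition state would be early holds: judged by how far the bond changes have come at the transition state, 24% on average (under 40% early, over 60% late), the transition state is early; the per cent of the stretch says where it lies on the way, which is another measure.

The calculation gives a barrier that comes to 2.5 kcal/mol in electronic energy above the minimum at the reactant end of the path at ωB97M-V/def2-TZVP//B3LYP-D3(BJ)/def2-SVP in the gas phase. The profile along the path has a barrier that comes to 1.5 kcal/mol in electronic energy above the minimum at the reactant end of the path at B3LYP-D3(BJ)/def2-SVP in the gas phase. The blind forecast of 9.0 kcal/mol for the barrier in electronic energy above the minimum at the reactant end of the path at B3LYP-D3(BJ)/def2-SVP in the gas phase proved 7.5 kcal/mol too high.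

Do C10-N3 and N7-C11 change one after the other, or as a pair? The blind forecast that C10-N3 would change before N7-C11 along the path does not hold: along the path C10-N3 and N7-C11 change together. On the shape of the path, the forecast that the path would run in one stage holds: along the path the bonds change in one stage.

The carbon-nitrogen bonds C10-N3 and N7-C11 come next: at 26% of the stretch of the path in which the bonds change, the electronic energy at B3LYP-D3(BJ)/def2-SVP in the gas phase is 0.1 kcal/mol below the minimum at the reactant end of the path, with C10-N3 at 1.80 Å (bond order 0.54), N7-C11 at 1.80 Å (0.55). For the same pair of bonds, at 99% of that stretch the energy is -44.7 kcal/mol, with C10-N3 at 2.43 Å (bond order 0.05), N7-C11 at 2.47 Å (0.05). The path goes on beyond the point at 99% of that stretch: the energy there is still 17.3 kcal/mol above the minimum at the product end of the path. The step as a whole has a reaction energy of -62.0 kcal/mol in electronic energy between the minima at the two ends of the path at B3LYP-D3(BJ)/def2-SVP in the gas phase.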